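Stand with me at the reactant end of the path, where every bond is still the one that is drawn. You have two molecules. One is the alkene `C[CH:1]=[CH2:3]`, a methyl group on C1 and a methylene end at C3. The other is `C/[CH:5]=[CH:8]\[NH2:4]`, in which C5 is doubly bonded to C8, C8 carries the nitrogen N4, and N4 holds the hydrogen H4. The product is `[H]/[N:4]=[CH:8]/[CH:5](C)[CH2:3][CH2:1]C`.

What has to happen to get there? Read it off the drawings. C5-C3 forms, and this is the new carbon-carbon link that joins the two molecules. H4-C1 forms as well, while N4-H4 breaks: the hydrogen leaves the nitrogen and ends on the alkene carbon. Around these three events the double bonds shift. N4-C8 rises to a double bond, C8-C5 drops to a single bond, and C1-C3 drops to a single bond. Count the atoms involved: C1, C3, C5, C8, N4 and H4. The reacting atoms form a ring of six atoms in the transition state.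

That leaves you with questions the drawings cannot answer. How high is the barrier? Where on the path does the transition state lie? Do the bonds change in one go or in separate phases?

Two conventions, then we walk. On energies, energies are given in electronic energy at B3LYP-D3(BJ)/def2-SVP in the gas phase, unless something else is named, and a barrier is counted from the complex of the two partners. On bonds, by bond order is meant the Wiberg bond order in the IAO basis.

Look at the start of the stretch and ask where H4 stands between its two partners and how wide the gap between C5 and C3 is. The calculation gives that at 1% of the stretch of the path in which the bonds change the electronic energy at B3LYP-D3(BJ)/def2-SVP in the gas phase is 13.8 kcal/mol above the complex of the two partners, with H4-C1 at 2.10 Å (bond order 0.04), C5-C3 at 2.51 Å (0.08), N4-H4 at 1.03 Å (0.87).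

Now move on along the path and keep your eye on the same three contacts: the hydrogen between N4 and C1, and the carbon-carbon gap. Where is the top? In the calculation, the transition state lies at 47% of the stretch of the path in which the bonds change. Where do the three contacts stand there? The calculation gives that at 47% of the stretch of the path in which the bonds change the electronic energy at B3LYP-D3(BJ)/def2-SVP in the gas phase is 29.8 kcal/mol above the complex of the two partners, with H4-C1 at 1.49 Å (bond order 0.34), C5-C3 at 2.08 Å (0.49), N4-H4 at 1.21 Å (0.56).

How far through the whole change is that? Judged by how far the bond changes have come, the transition state is central.

And the question of phases? Along the path the bonds change in one stage. You can also ask of each of the three bonds where its own midpoint lies. For the new carbon-carbon bond, C5-C3 reaches half of its change at 47% of the stretch of the path in which the bonds change. For the two bonds to the hydrogen, N4-H4 reaches half of its change at 50% of that stretch, and H4-C1 reaches half of its change at 51% of that stretch.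

What remains is the height of the climb. The calculation gives a barrier of 29.8 kcal/mol in electronic energy above the complex of the two partners at B3LYP-D3(BJ)/def2-SVP in the gas phase. On the same geometries it also gives a barrier of 36.1 kcal/mol in electronic energy above the complex of the two partners at ωB97M-V/def2-TZVP//B3LYP-D3(BJ)/def2-SVP in the gas phase.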